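The forecaster thought of one moving hydrogen on first seeing the two structures: a single atom would travel from one end of a carbon chain to the other, and the double bonds between would shift by one position. The step under discussion is drawn as `c1cc([C:10](=[CH2:11])/[CH:9]=[CH:5]\[CH:6]=[CH:1]/[CH3:8])ccn1>>c1cc(/[C:10]([CH3:11])=[CH:9]/[CH:5]=[CH:6]\[CH:1]=[CH2:8])ccn1`. As drawn, from left to right, this step is a [1,7]-sigmatropic hydrogen shift. What can be read from the drawing alone is limited but exact. The carbon chain runs C8, C1, C6, C5, C9, C10, C11, and the pyridine ring hangs on C10 through the ring carbon para to the nitrogen. The ring is drawn alike on both sides of the arrow. C8 is a methyl carbon in the reactant and a methylene end in the product, and C11 makes the opposite exchange. H8-C11 forms and H8-C8 breaks. In the drawing, C10-C11, C5-C9 and C1-C6 drop to single bonds, while C9-C10, C6-C5 and C8-C1 rise to double bonds.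

The forecaster reasoned that the hydrogen would cross in a single step, bridging the two ends of the chain. It reasoned that a shift along so long a chain should be among the easiest hydrogen migrations, because the transition state should be a cyclic array delocalized over the chain. The forecaster expected the pyridine ring on C10 to stabilize that array somewhat through conjugation, though not dramatically, since the migrating hydrogen would carry little charge. The forecaster judged that a figure for the barrier could be drawn from this ease of migration.

For the shape of the transition state, the forecaster argued from the overall energy change. The step should be close to thermoneutral and slightly uphill, since the product would trade a more substituted double bond for a terminal vinyl group and, the forecaster mistakenly supposed, would lose some alkyl stabilization; in fact each isomer has a methyl group on its triene, and the product gains a trisubstituted C9-C10 double bond. Such a hydrogen transfer should pass through a nearly symmetric transition state, with the hydrogen roughly midway between C8 and C11. Each partial bond should be stretched well beyond a normal carbon-hydrogen bond, and the forming H8-C11 should be marginally longer than the breaking H8-C8. The forecaster concluded that the transition state would be central.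

The energies come first, and for these barriers are counted from the reactant at its lowest located minimum; unless something else is named they are given in electronic energy, in the gas phase, at ωB97M-V/def2-TZVP//B3LYP-D3(BJ)/def2-SVP. The overall step comes with a reaction energy of -2.5 kcal/mol in electronic energy between the separate, relaxed molecules of the two sides at ωB97M-V/def2-TZVP//B3LYP-D3(BJ)/def2-SVP in the gas phase. How high is the pass that H8 must cross on the way? The calculation gives a 25.9 kcal/mol barrier in electronic energy above the reactant at its lowest located minimum at ωB97M-V/def2-TZVP//B3LYP-D3(BJ)/def2-SVP in the gas phase. The blind forecast of 22.0 kcal/mol for the barrier in electronic energy above the reactant at its lowest located minimum at ωB97M-V/def2-TZVP//B3LYP-D3(BJ)/def2-SVP in the gas phase lies 3.9 kcal/mol under the calculated value.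

The geometry of the pass comes next, starting from the carbon that H8 leaves. The optimised reactant has H8-C8 at 1.11 Å at the reactant end of the path. The saddle point has H8-C8 at 1.36 Å at the transition state. The forecast of 1.40 Å for H8-C8 is 0.04 Å longer than the calculated value and counts as a hit. On the receiving side, the same structure has H8-C11 at 1.37 Å. The forecast of 1.44 Å for H8-C11 is 0.07 Å longer than the calculated value and counts as a hit. H8-C11 at the transition state, 1.37 Å, and H8-C8, 1.36 Å, are about the same. Where the path ends, the product has H8-C11 at 1.11 Å at the product end of the path.

Lengths give only part of the description, and electron sharing along the chain gives the rest. Here the bond orders are of Wiberg's kind, in the IAO basis and the charges are IAO charges, at B3LYP-D3(BJ)/def2-SVP. The two bonds to the migrating hydrogen show a bond order of 0.46 for H8-C8 at the transition state and a bond order of 0.45 for H8-C11. What of the carbon chain between them? One alternating set of its bonds stands at a bond order of 1.35 for C8-C1, a bond order of 1.39 for C6-C5 and a bond order of 1.38 for C9-C10. The other alternating set stands at a bond order of 1.33 for C10-C11, a bond order of 1.45 for C5-C9 and a bond order of 1.47 for C1-C6.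

The two end carbons can be followed by their charges. The donating carbon goes from -0.39 e on C8 at the reactant end of the path to -0.33 e on C8 at the transition state. The receiving carbon goes from -0.28 e on C11 at the reactant end of the path to -0.33 e on C11 at the transition state.

How far have the two bonds to H8 come at the saddle point? In the calculation, H8-C8 has made 51% of its change in bond order, and H8-C11 has made 48% of its change in bond order. On average the two forming and breaking bonds stand at 49% of their change in bond order. H8-C8 and H8-C11 are about equally far along at the transition state. Along the path the bonds change in one stage. As to the position of the saddle point on the path, the blind forecast that the transition state would be central holds: the transition state is central.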